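`O=[S@:6]1[CH2:1][CH:3]=[CH:7][C@@H:9](c2ccc(F)cc2)[O:2]1`

The reactant is a six-membered ring closed by S6, O2, C9, C7, C3 and C1. S6 carries an exocyclic oxygen and is bonded to the ring oxygen O2 and to the methylene carbon C1. C9 bears a fluorinated phenyl group and is bonded to O2, and C3 and C7 share the ring's only double bond. The step as drawn is `O=[S@:6]1[CH2:1][CH:3]=[CH:7][C@@H:9](c2ccc(F)cc2)[O:2]1>>O=[S:6]=[O:2].Fc1ccc(/[CH:9]=[CH:7]\[CH:3]=[CH2:1])cc1`.

As drawn, from left to right, this step is a retro-hetero-Diels-Alder loss of sulfur dioxide from a sultine to a diene.

On the drawing, C1-S6 breaks and C9-O2 breaks. C1-C3 rises to a double bond, C7-C9 rises to a double bond, and O2-S6 rises to a double bond, while C3-C7 drops to a single bond.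

From these structures the forecaster reasoned that six electrons would move around the ring in one motion. The forecaster judged the ring bonds relatively weak, so it expected an easy fragmentation. The aryl group on C9 should conjugate with the C7-C9 double bond of the diene, and part of that gain should already reach the saddle point. The forecaster reasoned that trading two single bonds for two double bonds would leave the products uphill of the reactant, and it expected the conjugated aryl diene to soften that penalty.

What follows is electronic energy at ωB97M-V/def2-TZVP on geometries from B3LYP-D3(BJ)/def2-SVP in the gas phase wherever nothing else is named, with each barrier counted from the reactant at its lowest located minimum.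

For the saddle point of this step the calculation gives a barrier in electronic energy above the reactant at its lowest located minimum at ωB97M-V/def2-TZVP//B3LYP-D3(BJ)/def2-SVP in the gas phase that comes to 27.0 kcal/mol. The blind forecast of 21.0 kcal/mol for the barrier in electronic energy above the reactant at its lowest located minimum at ωB97M-V/def2-TZVP//B3LYP-D3(BJ)/def2-SVP in the gas phase came out 6.0 kcal/mol too low.

The other kinds of energy follow in turn. The vibrational correction yields a barrier in electronic energy with zero-point energy above the reactant at its lowest located minimum at ωB97M-V/def2-TZVP//B3LYP-D3(BJ)/def2-SVP in the gas phase that comes to 25.3 kcal/mol. Thermal terms then yield a barrier in enthalpy above the reactant at its lowest located minimum at ωB97M-V/def2-TZVP//B3LYP-D3(BJ)/def2-SVP in the gas phase that comes to 25.5 kcal/mol. The free energy of activation is the difference in free energy between the saddle point and the reactant, the quantity that enters the rate of a step. Next comes a barrier in free energy (harmonic, 1 atm) above the reactant at its lowest located minimum at ωB97M-V/def2-TZVP//B3LYP-D3(BJ)/def2-SVP in the gas phase that comes to 25.4 kcal/mol. The treatment of the soft vibrations brings a barrier in free energy (low modes after Grimme, 1 atm) above the reactant at its lowest located minimum at ωB97M-V/def2-TZVP//B3LYP-D3(BJ)/def2-SVP in the gas phase that comes to 25.3 kcal/mol. The standard state remains to be varied, and here the step shows a barrier in free energy (harmonic, 1 M) above the reactant at its lowest located minimum at ωB97M-V/def2-TZVP//B3LYP-D3(BJ)/def2-SVP in the gas phase that comes to 25.4 kcal/mol. Its counterpart is a barrier in free energy (low modes after Grimme, 1 M) above the reactant at its lowest located minimum at ωB97M-V/def2-TZVP//B3LYP-D3(BJ)/def2-SVP in the gas phase that comes to 25.3 kcal/mol.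

Now the level of theory. The barrier in electronic energy above the reactant at its lowest located minimum in the gas phase, always with the saddle point and the minima on both sides as optimised at B3LYP-D3(BJ)/def2-SVP, comes to 20.7 kcal/mol at B3LYP-D3(BJ)/def2-SVP, 27.0 kcal/mol at M06-2X/def2-TZVP, 26.4 kcal/mol at PBE0-D3(BJ)/def2-SVP and 27.0 kcal/mol at ωB97M-V/def2-TZVP. Set against B3LYP-D3(BJ)/def2-SVP, M06-2X/def2-TZVP//B3LYP-D3(BJ)/def2-SVP raises the barrier, counted from the reactant at its lowest located minimum, by 6.3 kcal/mol, both in electronic energy in the gas phase. Set against B3LYP-D3(BJ)/def2-SVP, PBE0-D3(BJ)/def2-SVP//B3LYP-D3(BJ)/def2-SVP raises the barrier, counted from the reactant at its lowest located minimum, by 5.7 kcal/mol, both in electronic energy in the gas phase.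

The step ends at its products. The path has a reaction energy of 4.2 kcal/mol in electronic energy between the minima at the two ends of the path at ωB97M-V/def2-TZVP//B3LYP-D3(BJ)/def2-SVP in the gas phase. The geometry's own method has a reaction energy of 5.6 kcal/mol in electronic energy between the minima at the two ends of the path at B3LYP-D3(BJ)/def2-SVP in the gas phase. The fragments show a reaction energy of 8.0 kcal/mol in electronic energy between the separate, relaxed molecules of the two sides at ωB97M-V/def2-TZVP//B3LYP-D3(BJ)/def2-SVP in the gas phase. The blind forecast of 6.0 kcal/mol for the reaction energy in electronic energy between the separate, relaxed molecules of the two sides at ωB97M-V/def2-TZVP//B3LYP-D3(BJ)/def2-SVP in the gas phase came out 2.0 kcal/mol too low, which counts as a hit.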